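What can be read off the drawing before any number is asked for? The open chain is `C[C:2](=[N:3]/N)/[CH:9]=[CH:7]/O`. C2 carries a methyl group and is doubly bonded to N3, which bears an amino group. C2 is singly bonded to C9, and C9 is doubly bonded to C7, which bears a hydroxyl group. The product `C[C:2]1=[CH:9][C@H:7](O)[N:3]1N` is a ring of four atoms: N3, C2, C9 and C7. To get there, C7-N3 forms. C7-C9 drops to a single bond, C2-C9 rises to a double bond, and C2-N3 drops to a single bond. C7 ends with four different neighbours.

What would one make of this without a calculation? The forecaster reasoned that the two chain ends would rotate in the same sense while the double bonds shift in a single coupled motion. It expected no intermediate on the way. The forecaster thought that the small ring would cost energy and that the chain would give up its conjugation, so the step should run uphill. From an uphill step it inferred that the transition state should look like the product. The forecaster argued that the twist should be costly, since distant ends would have to meet while conjugation is broken, and it expected a climb somewhat above that of the all-carbon parent.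

Two conventions have to be fixed ahead of the path. For everything on bonding, the bond orders are of Wiberg's kind, in the IAO basis. For the heights, energies are given in electronic energy at B3LYP-D3(BJ)/def2-SVP in the gas phase, unless something else is named, and a barrier is counted from the minimum at the reactant end of the path.

Where do C7 and N3 stand on the reactant side of the stretch? The calculation gives a point there: 23% into the stretch of the path in which the bonds change, the electronic energy at B3LYP-D3(BJ)/def2-SVP in the gas phase stands at 50.6 kcal/mol above the minimum at the reactant end of the path; C7-N3 is 2.34 Å long (bond order 0.23).

The next thing to know is where the top lies. According to the calculation, the transition state lies at 48% of the stretch of the path in which the bonds change. On its placement: the blind forecast that the transition state would be late does not hold: judged by how far the bond changes have come, the transition state is central.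

How high is that top? The calculation gives a barrier of 57.9 kcal/mol in electronic energy above the minimum at the reactant end of the path at B3LYP-D3(BJ)/def2-SVP in the gas phase. A second functional on the same geometry gives a barrier of 55.8 kcal/mol in electronic energy above the minimum at the reactant end of the path at ωB97M-V/def2-TZVP//B3LYP-D3(BJ)/def2-SVP in the gas phase. On the height: the blind forecast of 38.0 kcal/mol for the barrier in electronic energy above the minimum at the reactant end of the path at B3LYP-D3(BJ)/def2-SVP in the gas phase came out 19.9 kcal/mol too low.

What remains of the ring closure near the product end? The contact to watch is again that between the hydroxyl-bearing carbon and the amino-bearing nitrogen, and the calculation gives this point: 95% into the stretch of the path in which the bonds change, the electronic energy at B3LYP-D3(BJ)/def2-SVP in the gas phase stands at 37.9 kcal/mol above the minimum at the reactant end of the path; C7-N3 is 1.65 Å long (bond order 0.84).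

One question is left: does the path pause anywhere between these points? On the course of the path: the blind forecast that the path would run in one stage holds: along the path the bonds change in one stage.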